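`COC(=O)c1ccc(/[N:5]=[C:3](\C)[O:6][C:4](C)=O)cc1`

Reading the drawing, a para-substituted benzene ring sits on N5 and a methyl group on C3: `COC(=O)c1ccc(/[N:5]=[C:3](\C)[O:6][C:4](C)=O)cc1>>COC(=O)c1ccc([N:5]([C:3](C)=[O:6])[C:4](C)=O)cc1`. The step drawn here, read from left to right, is a Mumm rearrangement. The left-hand molecule is an imidate whose oxygen carries an acetyl group. N5 bears the benzene ring, and that ring carries a methyl ester at the position opposite N5. N5 is double-bonded to C3. C3 bears its methyl group and O6, and O6 links C3 to C4, the carbonyl carbon of the acetyl group. C4 bears a methyl group of its own and a carbonyl oxygen that has no label and keeps its double bond through the step. Along the chain N5, C3, O6, C4, the atoms N5 and C4 stand three bonds apart, with no bond between them on the left. Neither side has a formal charge, no hydrogen changes place, and the two molecules are isomers. The benzene ring and the methyl ester hold none of the bonds that change: every change lies in that chain of four atoms. N5-C4 forms. O6-C4 breaks. C3-O6 rises to a double bond. C3-N5 drops to a single bond. The right-hand molecule is an imide: N5 now bears the benzene ring and two carbonyl carbons, C3 and C4, each with its methyl group, and O6 is now the carbonyl oxygen on C3. The geometries come from B3LYP-D3(BJ)/def2-SVP; the barriers, electronic energies in the gas phase, count from the reactant at its lowest located minimum. Between M06-2X/def2-TZVP and ωB97M-V/def2-TZVP this step's barrier moves by -2.2 kcal/mol: from 22.9 kcal/mol to 20.7 kcal/mol. Of its class 52 steps are computed alike: for them that move has a median of -2.5 kcal/mol, and eight of ten lie between -2.9 kcal/mol and -2.1 kcal/mol: this step lies inside that span. What to allow for on a next step of this class computed alike: 0.4 kcal/mol around the barrier at M06-2X/def2-TZVP with the class's median added, as in eight of ten or more of these steps. This step's own sum, 20.4 kcal/mol, misses its barrier at ωB97M-V/def2-TZVP by 0.3 kcal/mol: within the allowance; without the median added the miss is 2.2 kcal/mol; this step is one of the 52 steps counted.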